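Let us put the step on the board: `[N-:2]=[N+:5]=[O:8].C1CC1[CH:9]=[CH2:6]>>C1CC1[C@@H:9]1[O:8][N:5]=[N:2][CH2:6]1`. C9 carries the cyclopropyl group and one hydrogen, and C6 is a methylene end. In `[N-:2]=[N+:5]=[O:8]`, N5 stands in the middle with the formal positive charge, N2 is the end with the formal negative charge, and O8 is the other end. Two bonds must form: O8-C9 and N2-C6. Those two bonds close a ring of five atoms. C9-C6 drops to a single bond, and O8-N5 drops to a single bond as well.

The step drawn here, read from left to right, is a 1,3-dipolar cycloaddition of nitrous oxide to an alkene.

How high is the saddle point on this path? And when we write one number on the board for that height, which number do we mean?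

We begin with our convention: the setting, unless another is named: electronic energy, ωB97M-V/def2-TZVP//B3LYP-D3(BJ)/def2-SVP, the gas phase, with a barrier measured from the separated molecules. On that footing the calculation finds a barrier of 27.8 kcal/mol at ωB97M-V/def2-TZVP//B3LYP-D3(BJ)/def2-SVP in the gas phase, in electronic energy, above the separated molecules.

Now we stay at the same saddle point and walk through the kinds of energy. The first stop is a barrier of 28.9 kcal/mol at ωB97M-V/def2-TZVP//B3LYP-D3(BJ)/def2-SVP in the gas phase, in electronic energy with zero-point energy, above the separated molecules. Enthalpy is the next stop, with a barrier of 28.0 kcal/mol at ωB97M-V/def2-TZVP//B3LYP-D3(BJ)/def2-SVP in the gas phase, in enthalpy, above the separated molecules. At the level of the geometry, going from electronic energy to enthalpy at B3LYP-D3(BJ)/def2-SVP in the gas phase moves the barrier, counted from the separated molecules, by 0.2 kcal/mol: the two values count as about the same. Free energy brings us to a barrier of 39.4 kcal/mol at ωB97M-V/def2-TZVP//B3LYP-D3(BJ)/def2-SVP in the gas phase, in free energy (harmonic, 1 atm), above the separated molecules. The low modes get their own treatment in a barrier of 39.7 kcal/mol at ωB97M-V/def2-TZVP//B3LYP-D3(BJ)/def2-SVP in the gas phase, in free energy (low modes after Grimme, 1 atm), above the separated molecules.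

What remains is the reference state. The standard state of a free energy for dissolved molecules is a fixed reference concentration of each species, and every free energy is counted at it. On that reference we write down a barrier of 37.5 kcal/mol at ωB97M-V/def2-TZVP//B3LYP-D3(BJ)/def2-SVP in the gas phase, in free energy (harmonic, 1 M), above the separated molecules. Beside it we write a barrier of 37.8 kcal/mol at ωB97M-V/def2-TZVP//B3LYP-D3(BJ)/def2-SVP in the gas phase, in free energy (low modes after Grimme, 1 M), above the separated molecules.

What happens if we keep the structures and change the level of theory? With the saddle point and the minima on both sides kept as optimised at B3LYP-D3(BJ)/def2-SVP, the barrier in electronic energy above the separated molecules in the gas phase comes to 22.4 kcal/mol at B3LYP-D3(BJ)/def2-SVP, 25.0 kcal/mol at M06-2X/6-31G(d), 22.8 kcal/mol at PBE0-D3(BJ)/def2-SVP, 24.7 kcal/mol at PBE0-D3(BJ)/def2-TZVP and 27.8 kcal/mol at ωB97M-V/def2-TZVP. Each of these can also be read against the level of the geometry. In the first comparison, going from B3LYP-D3(BJ)/def2-SVP to M06-2X/6-31G(d)//B3LYP-D3(BJ)/def2-SVP, in electronic energy in the gas phase, raises the barrier, counted from the separated molecules, by 2.6 kcal/mol. In the second, going from B3LYP-D3(BJ)/def2-SVP to PBE0-D3(BJ)/def2-SVP//B3LYP-D3(BJ)/def2-SVP, in electronic energy in the gas phase, moves the barrier, counted from the separated molecules, by 0.4 kcal/mol: the two values count as about the same. In the third, going from B3LYP-D3(BJ)/def2-SVP to PBE0-D3(BJ)/def2-TZVP//B3LYP-D3(BJ)/def2-SVP, in electronic energy in the gas phase, raises the barrier, counted from the separated molecules, by 2.3 kcal/mol.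

Last come the continuum media, two models for each of two solvents. For the first solvent, going from the gas phase to a conductor-like polarizable continuum model of acetonitrile at B3LYP-D3(BJ)/def2-SVP, in electronic energy, moves the barrier, counted from the separated molecules, by 0.3 kcal/mol: the two values count as about the same. With its second model, going from the gas phase to the SMD (solvation model based on density) continuum model of acetonitrile at B3LYP-D3(BJ)/def2-SVP, in electronic energy, lowers the barrier, counted from the separated molecules, by 1.7 kcal/mol. Turning to the other solvent, going from the gas phase to a conductor-like polarizable continuum model of toluene at B3LYP-D3(BJ)/def2-SVP, in electronic energy, moves the barrier, counted from the separated molecules, by 0.1 kcal/mol: the two values count as about the same. With the second model there, going from the gas phase to the SMD (solvation model based on density) continuum model of toluene at B3LYP-D3(BJ)/def2-SVP, in electronic energy, moves the barrier, counted from the separated molecules, by 0.9 kcal/mol: the two values count as about the same.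

And where does the step lead, once the ring is closed?

The path shows a -3.5 kcal/mol reaction energy at B3LYP-D3(BJ)/def2-SVP in the gas phase, in electronic energy, between the minima at the two ends of the path.

The step ends with a -9.2 kcal/mol reaction energy at ωB97M-V/def2-TZVP//B3LYP-D3(BJ)/def2-SVP in the gas phase, in electronic energy, between the minima at the two ends of the path.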